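`c1cnc(cc1)-c1nc(O)[c:5]c(n1)N(C(C)=O)C[CH:7]=[CH2:8]`

How much does it cost the aryl radical carbon C5 to reach C8, the methylene end of the allyl group?

The reaction as drawn: `c1cnc(cc1)-c1nc(O)[c:5]c(n1)N(C(C)=O)C[CH:7]=[CH2:8]>>n1c(-c2ncccc2)nc([c:5]2c1N(C(C)=O)C[CH:7][CH2:8]2)O`.

The step is an attack of an aryl radical on an allyl group that makes a six-membered ring.

Reading the drawing, for later me. C5 belongs to a six-membered aromatic ring with two nitrogens and carries the unpaired electron. One neighbour of C5 bears the hydroxyl group. The other neighbour bears the amide nitrogen, and that nitrogen holds an acetyl group and the allyl group. The carbon between the two ring nitrogens bears a pyridyl ring. C7 and C8 have only hydrogens as substituents, and C7 is tied to the amide nitrogen through a methylene group.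

What has to change? C8-C5 forms, and C8-C7 falls to a single bond. No bond breaks as drawn. In the product the unpaired electron sits on C7, and C8 is a methylene group of the new ring.

Now the geometry. How long is the double bond in the reactant, and what do the two bonds measure at the saddle point? The reactant has C8-C7 at 1.32 Å at the path's start. The saddle point has C8-C5 at 2.33 Å at the saddle point, alongside C8-C7 measuring 1.34 Å in the transition structure. The product has C8-C5 at 1.50 Å in the path's last minimum, alongside C8-C7 measuring 1.48 Å at the product end of the path.

Back to the cost in the opening question. For the energies, barriers count from the minimum at the start of the path, in gas-phase free energy (298 K, 1 atm, Grimme's treatment of low modes). Both energies and geometries were obtained with a neural network potential named OrbMol v2. How high is the climb? The ring closure has a barrier that comes to 5.9 kcal/mol. And where does the step finish? The calculation assigns it a reaction energy that comes to -40.5 kcal/mol between the minima at either end. The path started from one starting conformer. The potential was fitted to ωB97M-V with def2-TZVPD.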